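I start with what the forecaster could see. It had the drawn structures, the list of bonds that change, the method and the medium. It had no energy, no length and no bond order from the calculation.

Let me read the same drawing. The reactant is `C[C:6](N)([OH:1])[O:8][CH:7]=O`. C6 carries a methyl group, an amino group, the hydroxyl oxygen O1 and the oxygen O8. O8 links C6 to the formyl carbon C7. The products are `C[C:6](N)=[O:8]` and `O=[CH:7][OH:1]`. So O1 must leave C6 and end up on C7. O8 must let go of C7 and stay on C6. In bond terms: C7-O1 forms. C7-O8 breaks. C6-O1 breaks. C6-O8 rises to a double bond. The four reacting atoms O1, C6, O8 and C7 close a ring of four at the transition state.

Now the reasoning of the forecast. The forecaster pictured O1 swinging toward C7 as its bond to C6 loosened. It reasoned that a four-membered arrangement should keep the barrier above that of a simple rotation or proton hop. The forecaster argued that the amino group on C6 would push electron density into the new carbonyl group. It thought that an amide and a carboxylic acid should be much more stable than the starting compound. The forecaster concluded that this help would only partly pay for breaking two bonds while making one, and it guessed a middling barrier.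

On geometry, the forecaster reasoned that O1 would have to come close to C7 before the departing bonds release. It expected the new bond to be longer than a finished one but inside contact distance. The forecaster thought that the amino group would steady positive character building up on C6, so that the bond from C6 to O1 could stretch a good deal. With one bond pictured as partly made and the other as partly broken, the forecaster judged that the transition state would be central.

Now I turn to the calculation, geometry before energy. At the saddle point it gives lengths of 1.74 Å for C7-O1 and 1.55 Å for C7-O8 and 1.90 Å for C6-O1 at the transition state. For reference, it gives C6-O1 measuring 1.39 Å at the reactant end of the path and C7-O8 measuring 1.32 Å. The new bond ends with C7-O1 measuring 1.33 Å at the product end of the path.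

How far has each bond come? A word on definitions: the charges are IAO charges and the bond orders are of Wiberg's kind, in the IAO basis. By that count, C6-O1 has made 62% of its change in bond order at the transition state. Next, C7-O1 has made 43% of its change in bond order, and C7-O8 has made 42% of its change in bond order. On the pair at C7, at the transition state, C7-O1 and C7-O8 are about equally far along. On the pair at O1, at the transition state, C6-O1 is further along than C7-O1. Over the set, the three forming and breaking bonds have made 49% of their change in bond order on average at the transition state. The calculation also gives a bond order of 1.12 for C6-O8. As for the shape of the route, the path has a single stage.

What about the charges? On O8 the calculation gives a charge of -0.34 e on O8 at the reactant end of the path and a charge of -0.43 e on O8 at the transition state. On C6 it gives a charge of 0.49 e on C6 at the reactant end of the path and a charge of 0.50 e on C6 at the transition state.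

Now I need energies. The convention: what follows is electronic energy at B3LYP-D3(BJ)/def2-SVP in the gas phase wherever nothing else is named, with each barrier counted from the minimum at the reactant end of the path. The calculation gives a barrier of 41.1 kcal/mol in electronic energy above the minimum at the reactant end of the path at B3LYP-D3(BJ)/def2-SVP in the gas phase. For the step as a whole it gives a reaction energy of -12.6 kcal/mol in electronic energy between the minima at the two ends of the path at B3LYP-D3(BJ)/def2-SVP in the gas phase.

I go through the verdicts one at a time. On the height: the blind forecast of 30.0 kcal/mol for the barrier in electronic energy above the minimum at the reactant end of the path at B3LYP-D3(BJ)/def2-SVP in the gas phase came out 11.1 kcal/mol too low. On the new bond: the blind forecast of 1.80 Å for C7-O1 at the transition state came out 0.06 Å too long, which counts as a hit. On the stretched bond at C6: the forecast of 1.90 Å for C6-O1 came out exactly right, which counts as a hit. On the place of the saddle point: the blind forecast that the transition state would be central holds: this is a central transition state.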